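On the page stands this step: `N1(CCN(c2[c:9](NCC)[cH:1][cH:5]cc2)CC1)C(c1cc2c([nH]1)cccc2)=O.[CH3:3]>>C1(N2CCN(C(=O)c3cc4c(cccc4)[nH]3)CC2)[C:9](NCC)[C@H:1]([CH3:3])[CH:5]=CC=1`. The forecaster reasoned that the methyl radical would attack ring carbon C1 and turn it into a tetrahedral centre. That should leave a cyclohexadienyl radical with spin shared around the ring and C9 among its main sites. The forecaster thought the ring would give up its special stability, so the step should have a real electronic barrier despite the new carbon-carbon bond.

In kind, the step is an addition of a small carbon radical to a ring carbon of a six-membered aromatic ring.

The drawing shows one new bond, C1-C3, and no bond broken. The forecaster expected the ethylamino group to help a little, because its nitrogen lone pair should stabilise the spin at C9. It judged that a nearly neutral methyl radical would get no strong polar push from the ring. The forecaster assumed the twisted piperazinyl group would touch C1 only weakly. The distant indole amide was expected to be a spectator.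

For the height, the forecaster reasoned from plain benzene and trimmed that electronic barrier slightly for the amino group. It argued that joining two separate species into one would cost translational and rotational entropy on top. The forecaster thought this large, flexible substrate would lose little further entropy. A radical addition like this was expected to have an early transition state, and the forming C1-C3 bond should stay long there.

Energies and coordinates were produced by OrbMol v2, a neural network potential. The zero is the separated molecules, with gas-phase free energy (298 K, 1 atm, low modes treated after Grimme).

Methyl addition at C1 has a barrier that comes to 20.6 kcal/mol. The blind guess of 16.0 kcal/mol for the barrier came out 4.6 kcal/mol too low. The two sides differ by a reaction energy that comes to -1.6 kcal/mol between the separated, relaxed molecules of the two sides. The barrier belongs to a single starting conformer.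

Now the geometry around C1. C9-C1 and C1-C5 are ring bonds in the reactant, and each becomes a single bond in the drawn product. The reactant has C9-C1 at 1.39 Å in the path's first minimum and a C1-C5 distance of 1.39 Å at the path's start. The transition state has C9-C1 of length 1.42 Å in the transition state and a C1-C5 distance of 1.42 Å at the saddle point. The product has C9-C1 at 1.50 Å at the end of the path, a C1-C5 distance of 1.50 Å in the path's last minimum and a C1-C3 distance of 1.55 Å at the path's end. For the new bond at the saddle point, the calculation shows C1-C3 of length 2.16 Å at the saddle. The forecast of 2.30 Å for C1-C3 was 0.14 Å too long. The potential aims to copy ωB97M-V/def2-TZVPD. To match DFT on similar steps, the energy of the separated reactants was raised by four tenths of a kcal/mol.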